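What is the barrier of this step, and how does its value depend on where the count starts and on the level used?

In `CCC[c:10]1[n:3][n:2][cH:1][n:11][n:5]1` the ring has six atoms, four of them nitrogen. C10 bears the propyl group and C1 bears a hydrogen, and each of the two carbons stands between two ring nitrogens. In `[CH:9]#[C:6]C` the triple bond joins C6, which bears the methyl group, to C9, which bears a hydrogen. The step as drawn is `CCC[c:10]1[n:3][n:2][cH:1][n:11][n:5]1.C[C:6]#[CH:9]>>CCC[C@:10]12[N:3]=[N:2][C@H:1]([N:11]=[N:5]1)[CH:9]=[C:6]2C`. Two bonds form: C10-C6 and C1-C9. The propyl and methyl groups therefore stand on neighbouring carbons in the product. There C10 and C1 are the two bridgehead atoms, and C6-C9, N3-N2 and N5-N11 are drawn as double bonds. As drawn, from left to right, this step is a Diels-Alder reaction of an azine with an alkyne.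

From the structures one would expect the low-lying empty orbital of the ring to pair with the filled orbital of the alkyne. The forecaster reasoned that the methyl group would raise that filled orbital a little and help. The propyl group on C10 should mildly slow the addition by raising the empty orbital of the ring. The forecaster thought that an alkyne would be a poorer partner than an alkene because its linear carbons would have to bend. The forecaster inferred the height of the barrier from these effects. For the reaction energy, the forecaster reasoned that two pi bonds would be traded for two sigma bonds. The ring should lose its special stabilisation and the bicycle should add a cost of its own. The forecaster concluded that the addition would be downhill.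

As for the energies, what follows is electronic energy at ωB97M-V/def2-TZVP on geometries from B3LYP-D3(BJ)/def2-SVP in the gas phase, with each barrier counted from the separated molecules, wherever nothing else is named. The calculation finds a barrier that comes to 19.1 kcal/mol in electronic energy above the separated molecules at ωB97M-V/def2-TZVP//B3LYP-D3(BJ)/def2-SVP in the gas phase. On the barrier, the blind forecast of 22.0 kcal/mol for the barrier in electronic energy above the separated molecules at ωB97M-V/def2-TZVP//B3LYP-D3(BJ)/def2-SVP in the gas phase lies 2.9 kcal/mol over the calculated value.

The same saddle point also carries a barrier that comes to 24.0 kcal/mol in electronic energy above the complex of the two partners at ωB97M-V/def2-TZVP//B3LYP-D3(BJ)/def2-SVP in the gas phase. Counted from the complex of the two partners the barrier in electronic energy at B3LYP-D3(BJ)/def2-SVP in the gas phase is 6.4 kcal/mol higher than counted from the separated molecules. Keep basis-set superposition in mind: with a double-zeta basis, partners that sit close use each other's basis functions, so the complex and the saddle point both come out a few kcal/mol too low relative to the separated molecules.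

The next thing to vary is the method applied to fixed geometries. On the geometries optimised at B3LYP-D3(BJ)/def2-SVP, the saddle point's and those of the minima on both sides, the barrier in electronic energy above the separated molecules in the gas phase comes to 14.8 kcal/mol at B3LYP-D3(BJ)/def2-SVP, 17.6 kcal/mol at B3LYP-D3(BJ)/def2-TZVP, 17.2 kcal/mol at M06-2X/6-311+G(d,p) and 19.1 kcal/mol at ωB97M-V/def2-TZVP. Taking the shifts one at a time, in electronic energy in the gas phase, the change from B3LYP-D3(BJ)/def2-SVP to B3LYP-D3(BJ)/def2-TZVP//B3LYP-D3(BJ)/def2-SVP raises the barrier, counted from the separated molecules, by 2.8 kcal/mol. For the other functional, in electronic energy in the gas phase, the change from B3LYP-D3(BJ)/def2-SVP to M06-2X/6-311+G(d,p)//B3LYP-D3(BJ)/def2-SVP raises the barrier, counted from the separated molecules, by 2.4 kcal/mol.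

The path ends with a reaction energy that comes to -33.5 kcal/mol in electronic energy between the minima at the two ends of the path at ωB97M-V/def2-TZVP//B3LYP-D3(BJ)/def2-SVP in the gas phase. The same path also shows a reaction energy that comes to -32.6 kcal/mol in electronic energy between the minima at the two ends of the path at B3LYP-D3(BJ)/def2-SVP in the gas phase. The step has a reaction energy that comes to -38.4 kcal/mol in electronic energy between the separate, relaxed molecules of the two sides at ωB97M-V/def2-TZVP//B3LYP-D3(BJ)/def2-SVP in the gas phase. The blind forecast of -29.0 kcal/mol for the reaction energy in electronic energy between the separate, relaxed molecules of the two sides at ωB97M-V/def2-TZVP//B3LYP-D3(BJ)/def2-SVP in the gas phase lies 9.4 kcal/mol over the calculated value.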